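`c1ccc([N+:4](=[CH2:2])[O-:6])cc1.O=C1OC[CH:3]=[CH:8]1>>O=C1OC[C@@H:3]2[CH2:2][N:4](c3ccccc3)[O:6][C@H:8]12`

`COC(=O)C[N+:4](=[CH2:2])[O-:6].O=C1OC[CH:3]=[CH:8]1>>COC(=O)C[N:4]1[CH2:2][C@@H:3]2COC(=O)[C@@H:8]2[O:6]1`

Each of the two reactions drawn here, read from left to right, is a 1,3-dipolar cycloaddition of a nitrone to an alkene.

The phenyl member and the (methoxycarbonyl)methyl member share one alkene, `O=C1OC[CH:3]=[CH:8]1`, a five-membered unsaturated lactone whose ring holds the carbonyl carbon, the ring oxygen, a methylene carbon and the two alkene carbons C3 and C8. C8 is bonded to the carbonyl carbon, and C3 to the ring methylene carbon. The two members also share the three-atom core of the nitrone: the methylene carbon C2 is doubly bonded to N4, which bears a formal positive charge, and O6, singly bonded to N4, bears a formal negative charge. In both reactions two bonds form, C2-C3 and O6-C8, and the drawing shows no bond that breaks. C2-N4 drops to a single bond, and C3-C8 drops to a single bond. The one group that changes is the substituent on N4. The nitrone of the phenyl member, `[CH2:2]=[N+:4]([O-:6])c1ccccc1`, has a benzene ring attached to N4 through a ring carbon; the nitrone of the (methoxycarbonyl)methyl member, `[CH2:2]=[N+:4]([O-:6])CC(=O)OC`, has there a methylene carbon that carries a methyl ester. N4 acquires no new bond, and its neighbours C2 and O6 each acquire one. Each product is bicyclic: a new five-membered isoxazolidine ring of C2, C3, C8, O6 and N4 is fused to the lactone through C3-C8, and N4, now a neutral nitrogen with three single bonds, still carries the group.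

No structure is optimised anew for either level: the geometries are those of B3LYP-D3(BJ)/def2-SVP; both members' barriers are counted from the separated molecules; a gap is called only where it is larger than 1.0 kcal/mol; electronic energy and the gas phase apply to every barrier here.

For the phenyl member the barrier at M06-2X/def2-TZVP is 9.6 kcal/mol, for the (methoxycarbonyl)methyl member it is 12.5 kcal/mol, a gap of 2.9 kcal/mol with the phenyl member as the lower.

At ωB97M-V/def2-TZVP the calculation gives 8.7 kcal/mol for the phenyl member and 11.5 kcal/mol for the (methoxycarbonyl)methyl member; the phenyl member's is the lower by 2.8 kcal/mol.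

The barriers move by -0.9 kcal/mol for the phenyl member and by -1.0 kcal/mol for the (methoxycarbonyl)methyl member between M06-2X/def2-TZVP and ωB97M-V/def2-TZVP; with its sign, as the (methoxycarbonyl)methyl member's barrier less the phenyl member's, the gap reads +2.9 kcal/mol and then +2.8 kcal/mol: a move of 0.1 kcal/mol.

With 268 pairs of 330 reactions of this class counted, 0.7 kcal/mol is the median size of a barrier's move and 0.2 kcal/mol that of a gap's; eight of ten gaps move by 0.5 kcal/mol or less; counted over the 170 pairs whose gap is called at M06-2X/def2-TZVP: the same order at ωB97M-V/def2-TZVP in 159, the other order in none, too close to call in 11; this pair is one of those counted.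

Turning to a further pair of the class, the gap at ωB97M-V/def2-TZVP is estimated as the gap at M06-2X/def2-TZVP, plus or minus 0.5 kcal/mol in eight cases of ten; against a gap's 0.2 kcal/mol, a barrier's own median move is 0.7 kcal/mol: twice as much or more; the 0.5 kcal/mol comes from the spread of the gaps' moves and says nothing of the error of either level.

Here the gap moves by 0.1 kcal/mol, which is within the allowance of 0.5 kcal/mol; and the order stands: the lower barrier is the phenyl member's at M06-2X/def2-TZVP and at ωB97M-V/def2-TZVP.

How often such an estimate holds was counted on some computed cases of the class; for further cases it may hold less often.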